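The bonds to be made and broken stand in the labelled reaction `C1CC1[N+:6](=[CH2:3])[O-:7].C/[CH:2]=[CH:4]/C=O>>C[C@H:2]1[CH2:3][N:6](C2CC2)[O:7][C@@H:4]1C=O`. The step drawn here, read from left to right, is a 1,3-dipolar cycloaddition of a nitrone to an alkene. The nitrone `[CH2:3]=[N+:6]([O-:7])C1CC1` carries a cyclopropyl group on N6, a methylene end at C3 and the oxygen O7, with formal charges positive on N6 and negative on O7. The alkene `C/[CH:2]=[CH:4]/C=O` is an aldehyde with the trans double bond C2-C4; C2 bears a methyl group and C4 a formyl group. The new bond C3-C2 joins the methylene end to the methyl-bearing carbon, and the new bond O7-C4 joins the nitrone oxygen to the formyl-bearing carbon. No drawn bond breaks. C3-N6 drops to a single bond, and C2-C4 drops to a single bond. The product `C[C@H:2]1[CH2:3][N:6](C2CC2)[O:7][C@@H:4]1C=O` is an uncharged five-membered ring of C2, C3, N6, O7 and C4, drawn with a defined configuration at C2 and at C4. At the transition state the reacting atoms form a ring of five atoms, endo with the formyl group as reference, and s-cis. All barriers rest on electronic energies from B3LYP-D3(BJ)/def2-SVP; barriers are heights above the separated molecules; nothing was optimised in a solvent model: the gas-phase geometries are kept, and the energy in such a model is computed on them as they are. From the gas phase to a conductor-like polarizable continuum model of acetonitrile this step's barrier goes from 6.5 kcal/mol to 8.8 kcal/mol, a shift of +2.3 kcal/mol with the change of medium. Among the steps counted for the class, 489 in all, the same change of medium shifts the barrier by +3.0 kcal/mol in the median, and by +1.6 kcal/mol to +4.4 kcal/mol in eight of ten; this step, itself counted, lies within that span. For a further step that belongs to this class, the estimate of the barrier in the conductor-like model of acetonitrile is the value in the gas phase plus 3.0 kcal/mol; the margin that goes with the estimate is 1.4 kcal/mol, the span's greatest distance from the median; the margin is on the shift alone, not on how true the continuum model is. On the present step 6.5 kcal/mol plus 3.0 kcal/mol comes out at 9.5 kcal/mol, while the conductor-like model of acetonitrile gives 8.8 kcal/mol; the gap, 0.7 kcal/mol, lies inside the margin; the barrier in the gas phase, left as it is, lies 2.3 kcal/mol from the value computed in the conductor-like model of acetonitrile.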